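Look first at what hangs on the reacting atoms in `C[C:8](=O)[N:3](C)/[C:4](O)=[CH:9]\N`. C8 is the carbonyl carbon of an acetyl group, and it is bonded to N3. N3 also bears a methyl group and is bonded to C4. C4 carries a hydroxyl group and is drawn with a double bond to C9, and C9 carries an amino group and one hydrogen. Now look at `C[C:8](=O)[CH:9](N)/[C:4](O)=[N:3]/C`. Which bonds must change to get there? The acetyl group changes its seat: C8-C9 forms and N3-C8 breaks. In the skeleton, N3-C4 rises to a double bond and C4-C9 drops to a single bond. The four reacting atoms N3, C4, C9 and C8 make a ring of four atoms at the transition state.

What would you say about this step with nothing but the drawings? A forecaster who saw only the structures tried it. The forecaster reasoned that the amino and hydroxyl groups push electron density onto C9 and that C9 should be a strong nucleophile, but it was mistaken about the amino group, which sits on C9 and pushes density onto C4. It reasoned that C8 should be the electrophile. The forecaster expected C9 to attack C8 as an enamine adds to a carbonyl group. It expected N3-C8 to stretch only once the new bond was largely made, and it expected the path to show two distinguishable stages. The forecaster judged the addition to be the hard part and expected a transition state near the middle of the path. For the barrier, the forecaster thought that closing the small ring, giving up the amide's conjugation and expelling a poor leaving group should cost a great deal, and that the nucleophilic carbon would offset this only in part.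

Now walk the path with me. Two conventions come before any number. On energies, what follows is electronic energy at B3LYP-D3(BJ)/def2-SVP in the gas phase wherever nothing else is named, with each barrier counted from the minimum at the reactant end of the path. On the bonds, charges are IAO charges and bond orders are Wiberg bond orders in the IAO basis.

Where do C8 and C9 stand in the opening part of the stretch? Keep your eye on the gap between them and on the amide bond: 25% into the stretch of the path in which the bonds change, the electronic energy at B3LYP-D3(BJ)/def2-SVP in the gas phase stands at 20.3 kcal/mol above the minimum at the reactant end of the path; C8-C9 is 2.72 Å long (bond order 0.04), N3-C8 is 1.43 Å long (0.98).

Next, go to the top of the profile and look at the same two bonds again: 54% into that stretch the energy stands at 43.7 kcal/mol; C8-C9 is 2.02 Å long (bond order 0.46), N3-C8 is 1.54 Å long (0.79).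

How high is that top? The path's own level gives a 43.7 kcal/mol barrier in electronic energy above the minimum at the reactant end of the path at B3LYP-D3(BJ)/def2-SVP in the gas phase. A single-point energy on the same geometry yields a 43.3 kcal/mol barrier in electronic energy above the minimum at the reactant end of the path at ωB97M-V/def2-TZVP//B3LYP-D3(BJ)/def2-SVP in the gas phase. Regarding the height, the blind forecast of 38.0 kcal/mol for the barrier in electronic energy above the minimum at the reactant end of the path at B3LYP-D3(BJ)/def2-SVP in the gas phase was 5.7 kcal/mol too low.

Where does the saddle point sit? The blind forecast that the transition state would be central holds: judged by how far the bond changes have come, the transition state is central.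

Which of the two bonds is further on there? At the top, C8-C9 is further along than N3-C8 at the transition state. As for the sequence along the whole path, the blind forecast that C8-C9 would change before N3-C8 along the path has the numbers leaning its way: they put C8-C9 ahead, though not by enough on every measure for a firm call.

And the form of the path? On that point, the forecast that the path would run in two stages does not hold: the path runs in one stage.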